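`O=C1CC[N+:9](=[CH2:1])[N-:7]1.C1CC1[CH:4]=[CH2:3]`

The dipole `O=C1CC[N+:9](=[CH2:1])[N-:7]1` has C1 and N7 as its two ends, both bonded to N9. It adds across the double bond of an alkene whose C4 carries the group that varies, while C3 is the unsubstituted methylene end. In one member that group is a cyclopropyl ring, `O=C1CC[N+:9](=[CH2:1])[N-:7]1.C1CC1[CH:4]=[CH2:3]>>O=C1CC[N:9]2[CH2:1][C@H:4](C3CC3)[CH2:3][N:7]12`, and in the other a carbamoyl group, `O=C1CC[N+:9](=[CH2:1])[N-:7]1.NC(=O)[CH:4]=[CH2:3]>>NC(=O)[C@H:4]1[CH2:1][N:9]2CCC(=O)[N:7]2[CH2:3]1`. In both reactions C1-C4 and N7-C3 form, so a new ring closes through N9. C1-N9 drops to a single bond, and C4-C3 drops to a single bond as well. The varied group sits directly on an atom that gains a bond, and its neighbour C3 gains the other one.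

The forecaster reasoned that the anionic nitrogen would push electron density through the dipole, and it expected the dipole's filled orbital to govern the reaction through the alkene's empty orbital. It reasoned that a conjugating carbamoyl group would lower that empty orbital and polarise the double bond. It thought that a cyclopropyl group would be only a weak donor and would do little for the empty orbital. The forecaster judged that the carbamoyl alkene would behave as an activated partner, and it judged that the cyclopropyl alkene would behave as a nearly unactivated one. The forecaster expected the carbamoyl member to have the lower barrier, and it estimated a definite gap between the two.

The setting, unless another is named: electronic energy, ωB97M-V/def2-TZVP//B3LYP-D3(BJ)/def2-SVP, the gas phase, with a barrier measured from the separated molecules. The blind forecast that the carbamoyl member would have the lower barrier holds: the barrier in electronic energy above the separated molecules at ωB97M-V/def2-TZVP//B3LYP-D3(BJ)/def2-SVP in the gas phase for the carbamoyl member, 3.0 kcal/mol, is lower than that for the cyclopropyl member, 12.2 kcal/mol. On the size of the gap, the blind forecast of 4.0 kcal/mol for the gap by which the carbamoyl member would lie below the other, both barriers taken in electronic energy above the separated molecules at ωB97M-V/def2-TZVP//B3LYP-D3(BJ)/def2-SVP in the gas phase, came out 5.2 kcal/mol too small. On exchanging the cyclopropyl ring for the carbamoyl group, the barrier in electronic energy above the separated molecules at ωB97M-V/def2-TZVP//B3LYP-D3(BJ)/def2-SVP in the gas phase of the carbamoyl member lies 9.2 kcal/mol below that of the cyclopropyl member. For the same pair, the barrier in electronic energy above the separated molecules at B3LYP-D3(BJ)/def2-SVP in the gas phase for the cyclopropyl member, 7.7 kcal/mol, is higher than that for the carbamoyl member, -1.8 kcal/mol.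

How far have the two new bonds come, and what sits on the reacting atoms? Bond orders are Wiberg bond orders in the IAO basis and charges are IAO charges, at B3LYP-D3(BJ)/def2-SVP. Both transition states are endo, and the carbamoyl member is s-cis, with the oxygen of its carbonyl group on the same side of its bond to C4 as the double bond C4-C3. In the calculation, the transition state is early in both members. The varied group stands on C4, and the new bond at that atom is C1-C4. C1-C4 at the transition state of the cyclopropyl member, 2.15 Å, is shorter than that bond at the transition state of the carbamoyl member, 2.24 Å. The other new bond joins N7 to C3. N7-C3 at the transition state of the cyclopropyl member, 2.22 Å, is longer than that bond at the transition state of the carbamoyl member, 2.05 Å.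

The charges come next, beginning at the atom that bears the group. On that atom, the charge on C4 at the transition state of the carbamoyl member, -0.26 e, is more negative than that at the transition state of the cyclopropyl member, -0.16 e. At its neighbour, the charge on C3 at the transition state of the carbamoyl member, -0.20 e, is more positive than that at the transition state of the cyclopropyl member, -0.24 e. At the carbon end of the dipole, the charge on C1 at the transition state of the cyclopropyl member, -0.17 e, and that at the transition state of the carbamoyl member, -0.16 e, are about the same. Where the step ends is given by the two products: the reaction energy in electronic energy between the separate, relaxed molecules of the two sides at ωB97M-V/def2-TZVP//B3LYP-D3(BJ)/def2-SVP in the gas phase for the cyclopropyl member, -44.5 kcal/mol, and that for the carbamoyl member, -44.7 kcal/mol, are about the same.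

Does the N7-C3 distance at the transition state go along with the barrier here?

In this pair the lower barrier in electronic energy above the separated molecules at ωB97M-V/def2-TZVP//B3LYP-D3(BJ)/def2-SVP in the gas phase goes with the shorter N7-C3 distance at the transition state.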